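What has to happen to the bonds in `[H]/[C-:9]=[N+:7](\N)[C:1](=C)N=C>>C=N[C:1](=C)/[CH:9]=[N:7]/N`?

C1-C9 forms and C1-N7 breaks. In this step, as in every member of its class, a carbon-carbon bond forms and a carbon-nitrogen bond breaks; the members are steps that start from one molecule, all from a public data set and recomputed here. In the steps of one class the same bonds change and the same ones share an atom; the members have at most 10 non-hydrogen atoms.

The reactant holds no ring. Its centre is N7, which carries a formal positive charge and three neighbours: C9, C1 and an amino group. N7 is joined to C9 by a double bond. C9 carries a formal negative charge and one hydrogen, and it has no other neighbour. C1 is joined to N7 by a single bond; it also carries a methylene end through a double bond, and a nitrogen that is itself doubly bonded to a second methylene end. In this drawing C1 is bonded to N7 and N7 to C9, so the two bonds that change share C1, while C1 and C9 stand apart with N7 between them. The product carries neither formal charge. Its new bond is C1-C9, so C1 now bears C9 where it bore N7. C9 now bears C1, its hydrogen and the double bond to N7, and N7 bears C9 and the amino group.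

The two barriers are taken from the minimum at the reactant end of the path; one level serves throughout, B3LYP-D3(BJ)/def2-SVP in the gas phase, for geometries and harmonic frequencies too; in this class one molecule passes through the saddle point. Zero-point energy is what a molecule's vibrations keep at absolute zero; a barrier takes in its change from starting point to saddle point. With zero-point energy the barrier of this step reads 40.0 kcal/mol, in electronic energy 42.3 kcal/mol: they differ by the correction, -2.3 kcal/mol. 135 of this class's steps give a median correction of -1.7 kcal/mol; their middle four fifths span -2.8 kcal/mol to -1.0 kcal/mol; the step told here lies inside that range. With only the electronic barrier of a further step in hand: take off 1.7 kcal/mol, keep 1.1 kcal/mol as margin; at least four of five counted steps lay inside. On this step the rule predicts 40.6 kcal/mol, the calculation finds 40.0 kcal/mol, 0.6 kcal/mol away, inside the margin.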